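Start with what sits on the reacting atoms, and keep your eye on the labels. In `C[C:1]#[N+:8][O-:4]` a methyl group hangs on C1, C1 is triply bonded to N8, N8 carries the formal plus charge, and O4 beside it carries the formal minus charge. In `C[C:5](C)=[N:2]C(F)(F)F` two methyl groups sit on C5, C5 is double-bonded to N2, and N2 carries a trifluoromethyl group. Put the partners side by side and you have `C[C:1]#[N+:8][O-:4].C[C:5](C)=[N:2]C(F)(F)F>>C[C:1]1=[N:8][O:4][C:5](C)(C)[N:2]1C(F)(F)F`.

The step drawn here, read from left to right, is a 1,3-dipolar cycloaddition of a nitrile oxide to an imine.

What changes in the drawing? C1-N2 forms and O4-C5 forms, C1-N8 drops to a double bond, and N2-C5 drops to a single bond. The product holds a five-membered ring of C1, N8, O4, C5 and N2. So how high is the barrier on the way there? And when somebody quotes "the barrier", which number do they mean? One saddle point can carry several correct values, so let us go through them in turn.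

For this step, barriers are counted from the separated molecules; unless something else is named they are given in electronic energy, in the gas phase, at ωB97M-V/def2-TZVP//B3LYP-D3(BJ)/def2-SVP. On that footing the calculation finds a 9.3 kcal/mol barrier in electronic energy above the separated molecules at ωB97M-V/def2-TZVP//B3LYP-D3(BJ)/def2-SVP in the gas phase.

Now keep the saddle point and change the kind of energy. Take the zero-point correction next, which brings you to a 10.4 kcal/mol barrier in electronic energy with zero-point energy above the separated molecules at ωB97M-V/def2-TZVP//B3LYP-D3(BJ)/def2-SVP in the gas phase. What about enthalpy? Here you meet a 9.6 kcal/mol barrier in enthalpy above the separated molecules at ωB97M-V/def2-TZVP//B3LYP-D3(BJ)/def2-SVP in the gas phase. And free energy? The harmonic treatment places the saddle point at a 23.1 kcal/mol barrier in free energy (harmonic, 1 atm) above the separated molecules at ωB97M-V/def2-TZVP//B3LYP-D3(BJ)/def2-SVP in the gas phase. Treat the low modes differently and you get a 23.3 kcal/mol barrier in free energy (low modes after Grimme, 1 atm) above the separated molecules at ωB97M-V/def2-TZVP//B3LYP-D3(BJ)/def2-SVP in the gas phase.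

One choice remains. A standard state fixes the concentration or pressure at which each molecule is counted when its free energy is stated, and for dissolved molecules the reference is a concentration. On that reference, the harmonic treatment yields a 21.2 kcal/mol barrier in free energy (harmonic, 1 M) above the separated molecules at ωB97M-V/def2-TZVP//B3LYP-D3(BJ)/def2-SVP in the gas phase. The low-mode treatment yields a 21.4 kcal/mol barrier in free energy (low modes after Grimme, 1 M) above the separated molecules at ωB97M-V/def2-TZVP//B3LYP-D3(BJ)/def2-SVP in the gas phase.

What happens if you keep the geometries and change the level? Side by side, on the geometries optimised at B3LYP-D3(BJ)/def2-SVP, the saddle point's and those of the minima on both sides, the barrier in electronic energy above the separated molecules in the gas phase comes to 5.5 kcal/mol at B3LYP-D3(BJ)/def2-SVP, 10.0 kcal/mol at B3LYP-D3(BJ)/def2-TZVP, 6.1 kcal/mol at PBE0-D3(BJ)/def2-SVP, 9.0 kcal/mol at ωB97X-D/def2-SVP and 9.3 kcal/mol at ωB97M-V/def2-TZVP. How does each level stand against the one that made the geometries? Take the triple-zeta basis with the same functional: in electronic energy in the gas phase, the change from B3LYP-D3(BJ)/def2-SVP to B3LYP-D3(BJ)/def2-TZVP//B3LYP-D3(BJ)/def2-SVP raises the barrier, counted from the separated molecules, by 4.5 kcal/mol. Turn to the next functional, and in electronic energy in the gas phase, the change from B3LYP-D3(BJ)/def2-SVP to PBE0-D3(BJ)/def2-SVP//B3LYP-D3(BJ)/def2-SVP moves the barrier, counted from the separated molecules, by 0.6 kcal/mol, which counts as about the same. For the last comparison, in electronic energy in the gas phase, the change from B3LYP-D3(BJ)/def2-SVP to ωB97X-D/def2-SVP//B3LYP-D3(BJ)/def2-SVP raises the barrier, counted from the separated molecules, by 3.5 kcal/mol.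

Where does the step lead?

The path ends with a -29.8 kcal/mol reaction energy in electronic energy between the minima at the two ends of the path at B3LYP-D3(BJ)/def2-SVP in the gas phase.

The same path shows a -36.5 kcal/mol reaction energy in electronic energy between the minima at the two ends of the path at ωB97M-V/def2-TZVP//B3LYP-D3(BJ)/def2-SVP in the gas phase.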